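Start with the drawing, and look at which groups sit on and next to the reacting atoms: `CS[C:4]([O:6][CH2:8][C:2](c1ccccc1)=[CH2:5])=[S:9]>>CS[C:4](=[O:6])[S:9][CH2:5][C:2](c1ccccc1)=[CH2:8]`. The step drawn here, read from left to right, is a [3,3] rearrangement of an O-allylic thiono compound to the S-allylic thiolo compound, drawn as one step. What do you find at C4 on the left? You find a carbon with a methylthio group, a double bond to S9 and a single bond to O6. O6 carries the methylene carbon C8, and C8 is joined to C2. C2 bears a phenyl ring and has a double bond to C5, a methylene end. What is this molecule, then? It is a xanthate, with a methyl group on one sulfur and an allylic group on the oxygen. And the molecule on the right? It is a dithiocarbonate: C4 is a carbonyl carbon with two sulfur atoms on it, one bearing the methyl group and the other, S9, bearing the allylic group through C5. Which bonds are new, and which are gone? S9-C5 is the new bond, and O6-C8 is lost. C4-O6 rises to a double bond, and S9-C4 drops to a single bond. In the allylic unit, C8-C2 rises to a double bond, and C2-C5 drops to a single bond. All energies are electronic energies in the gas phase; both levels are run on one set of geometries, from B3LYP-D3(BJ)/def2-SVP; by reaction energy is meant the difference between the reactant and the product, each at its lowest located minimum. This step's reaction energy reads -13.5 kcal/mol at M06-2X/def2-TZVP and -14.8 kcal/mol at ωB97M-V/def2-TZVP, a shift of -1.3 kcal/mol. In this class, with 344 steps counted, the median shift is -1.4 kcal/mol and eight of ten fall between -1.8 kcal/mol and -1.1 kcal/mol; among those counted, this step lies inside that span. With a further step of this class in hand, its reaction energy at M06-2X/def2-TZVP less 1.4 kcal/mol stands for the one at ωB97M-V/def2-TZVP; the margin is 0.4 kcal/mol, that span's farthest reach from its median; the margin tells how well the one level can stand in for the other in this class, not how accurate either is. This step by the rule: -13.5 kcal/mol less 1.4 kcal/mol comes to -14.9 kcal/mol; the value computed at ωB97M-V/def2-TZVP is -14.8 kcal/mol, 0.1 kcal/mol away, inside the margin.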